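In `C[C:7]#[C:3]C.C1COC([S:9][OH:8])O1>>C/[CH:7]=[C:3](\C)[S@:9](C1OCCO1)=[O:8]`, each carbon of the triple bond, C7 and C3, carries one methyl group. The partner has a hydrogen, H8, on its oxygen O8. O8 is bonded to the sulfur S9, and S9 has one further neighbour, a ring carbon standing between two ring oxygens. That ring has five members, three carbons and two oxygens.

Which bonds must change? Reading the two sides of the drawing against each other, C7-H8 and C3-S9 form and O8-H8 breaks. C7-C3 is drawn triple on the left and double on the right, and S9-O8 goes from single to double. On the right, C7 bears the former H8 and its methyl group, while C3 bears S9 and its methyl group. S9 still holds O8 and the ring.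

As drawn, from left to right, this step is a syn addition of a sulfenic acid to an alkyne over five centres, giving the vinyl sulfoxide.

How high is the saddle point of this step? Energies are given in electronic energy at ωB97M-V/def2-TZVP//B3LYP-D3(BJ)/def2-SVP in the gas phase and a barrier is counted from the separated molecules, unless something else is named. The step faces an 18.0 kcal/mol barrier in electronic energy above the separated molecules at ωB97M-V/def2-TZVP//B3LYP-D3(BJ)/def2-SVP in the gas phase.

What does zero-point energy make of that figure? The step then has a 16.6 kcal/mol barrier in electronic energy with zero-point energy above the separated molecules at ωB97M-V/def2-TZVP//B3LYP-D3(BJ)/def2-SVP in the gas phase.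

And enthalpy? Here the calculation arrives at a 15.9 kcal/mol barrier in enthalpy above the separated molecules at ωB97M-V/def2-TZVP//B3LYP-D3(BJ)/def2-SVP in the gas phase.

What about free energy? The free energy of activation is the difference in free energy between the saddle point and the starting molecules, the quantity that enters the rate constant of a step. For this saddle point it comes out as a 28.7 kcal/mol barrier in free energy (harmonic, 1 atm) above the separated molecules at ωB97M-V/def2-TZVP//B3LYP-D3(BJ)/def2-SVP in the gas phase.

Does the treatment of the low modes change that answer? The computed value is a 28.8 kcal/mol barrier in free energy (low modes after Grimme, 1 atm) above the separated molecules at ωB97M-V/def2-TZVP//B3LYP-D3(BJ)/def2-SVP in the gas phase.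

What remains is the standard state. With harmonic modes the step has a 26.8 kcal/mol barrier in free energy (harmonic, 1 M) above the separated molecules at ωB97M-V/def2-TZVP//B3LYP-D3(BJ)/def2-SVP in the gas phase. With the low modes treated as before, it has a 26.9 kcal/mol barrier in free energy (low modes after Grimme, 1 M) above the separated molecules at ωB97M-V/def2-TZVP//B3LYP-D3(BJ)/def2-SVP in the gas phase.

Where does the step lead? The path has a -18.1 kcal/mol reaction energy in electronic energy between the minima at the two ends of the path at ωB97M-V/def2-TZVP//B3LYP-D3(BJ)/def2-SVP in the gas phase. It also has a -11.6 kcal/mol reaction energy in electronic energy between the minima at the two ends of the path at B3LYP-D3(BJ)/def2-SVP in the gas phase.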